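`c1ccc(C[CH2:10]/[CH:1]=[CH:11]\[CH:7]=[CH:6]/[CH:9]=[CH2:2])cc1>>c1ccc(C/[CH:10]=[CH:1]/[CH:11]=[CH:7]\[CH:6]=[CH:9]/[CH3:2])cc1`

`NC(=O)[CH2:10]/[CH:1]=[CH:11]\[CH:7]=[CH:6]/[CH:9]=[CH2:2]>>NC(=O)/[CH:10]=[CH:1]/[CH:11]=[CH:7]\[CH:6]=[CH:9]/[CH3:2]`

Read from left to right, both reactions drawn here are of one class: each is a [1,7]-sigmatropic hydrogen shift.

Both members share one reacting frame, an open chain of seven carbon atoms that runs C10, C1, C11, C7, C6, C9, C2. In each reactant, three double bonds alternate with single bonds along this chain, at C1-C11, C7-C6 and C9-C2, with C2 as a methylene end. C10 is a saturated carbon that carries H10, another hydrogen and one substituent. The reaction carries H10 from one end of the chain to the other: H10-C10 breaks and H10-C2 forms in the same step. C10-C1, C11-C7 and C6-C9 each rise to a double bond, while C1-C11, C7-C6 and C9-C2 each drop to a single bond. The one group that differs stands on C10, an atom that loses its bond to H10. The benzyl member has a benzyl group there, a methylene bridge to a phenyl ring; the carbamoyl member has a carbamoyl group, a carbonyl carbon bearing an amino group. Each product is again a conjugated triene, with a methyl group at C2 and the varied group on C10, now a doubly bonded carbon.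

Gaps of 1.0 kcal/mol or less are left uncalled; one set of geometries, from the gas phase, serves both media; the barriers are given in electronic energy, all of them at B3LYP-D3(BJ)/def2-SVP; a barrier means, for both members, the height above the reactant at its lowest located minimum.

The benzyl member comes to a barrier of 22.3 kcal/mol in the gas phase, the carbamoyl member to one of 18.9 kcal/mol; the carbamoyl member's is the lower by 3.4 kcal/mol.

In a conductor-like polarizable continuum model of toluene, the benzyl member has a barrier of 22.6 kcal/mol and the carbamoyl member one of 18.9 kcal/mol; between the two lies a gap of 3.7 kcal/mol, the carbamoyl member being the lower.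

Going from the gas phase to the conductor-like model of toluene, the barrier of the benzyl member moves by +0.3 kcal/mol, that of the carbamoyl member by 0.0 kcal/mol; taken as the carbamoyl member's barrier less the benzyl member's, the gap is -3.4 kcal/mol in the gas phase and -3.7 kcal/mol in the conductor-like model of toluene, a move of 0.3 kcal/mol.

Across 164 counted pairs of 66 reactions in this class, the median size of a barrier's move is 0.3 kcal/mol, that of a gap's move 0.1 kcal/mol; 0.3 kcal/mol or less is the move of eight gaps in ten; of the 102 pairs whose gap is called in the gas phase, the order in the conductor-like model of toluene is the same in 98, the reverse in none and too close to call in 4; this pair is among those counted.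

Turning to a further pair of the class, the gap in the gas phase carries over to the conductor-like model of toluene as it is, within 0.3 kcal/mol in eight cases of ten; the barriers themselves move at least twice as far: 0.3 kcal/mol in the median against 0.1 kcal/mol; these numbers leave aside how near the continuum model comes to the truth.

Worked on this pair: a move of 0.3 kcal/mol, within the allowance of 0.3 kcal/mol; and the order stands: the lower barrier is the carbamoyl member's in the gas phase and in the conductor-like model of toluene.

How often such an estimate holds was counted on some computed cases of the class; for further cases it may hold less often.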